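Which bonds change in this step, and what sits at the atoms that react?

Start with the groups, as drawn in `C[CH:8]=[N+:1]=[N-:7].CCN(C)[C:4]#[N:5]>>CCN(C)[C:4]1=[N:5][N:7]=[N:1][C@H:8]1C`. On the left, C8 carries a methyl group and one hydrogen; on the right, C4 carries a tertiary amino nitrogen, which bears an ethyl group and a methyl group. The step drawn here, read from left to right, is a 1,3-dipolar cycloaddition of a diazo compound to a nitrile.

Now take the diazo compound. Its chain of three atoms runs from C8 through N1 to N7, with a double bond at each link. N1 bears a formal positive charge and N7 a formal negative charge. N7 stands at the end of the chain, with nothing on it beyond N1.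

In the nitrile, the reacting atoms are C4 and N5, joined by a triple bond. N5 stands at the end of the molecule and carries no substituent.

Two bonds form between the two molecules. C8-C4 is a new bond between the two carbons, and N7-N5 is a new bond between the two end nitrogens. C8-N1 drops to a single bond, and C4-N5 drops to a double bond. N1 and N7 are drawn joined by a double bond on both sides of the arrow.

What is new in the product is a ring of five atoms that holds all five labelled atoms, and the formal charges are gone. The amino group now sits on a ring carbon, C4. C8, with its methyl group and its hydrogen, is drawn as a stereocentre.

Both barriers are electronic energies in the gas phase, counted from the separated molecules, on geometries from B3LYP-D3(BJ)/def2-SVP. 20.9 kcal/mol at M06-2X/def2-TZVP, 18.9 kcal/mol at ωB97M-V/def2-TZVP: this step's barrier moves by -2.0 kcal/mol between the two. Its class, 47 steps computed alike, has a median of -1.8 kcal/mol for that change, with eight of ten from -2.9 kcal/mol to -1.0 kcal/mol: this step lies inside that span. For a next step of this class computed alike: add the class's median to the barrier at M06-2X/def2-TZVP and allow for 1.1 kcal/mol: in eight of ten or more of these steps the sum lay that near the barrier at ωB97M-V/def2-TZVP. For this step the sum is 19.1 kcal/mol and the barrier at ωB97M-V/def2-TZVP 18.9 kcal/mol: 0.2 kcal/mol apart, within the allowance; with nothing added the two barriers lie 2.0 kcal/mol apart; this step is one of the 47 steps counted.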